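Look at the reactant `[H]/N=[CH:8]\[NH:4]/[C:5](N)=[C:6](\C)N` with me and read off what sits where. C8 is a carbon that carries one hydrogen, is doubly bonded to an imine nitrogen and is singly bonded to N4. N4 carries a hydrogen and is joined to C5. C5 bears an amino group and is doubly bonded to C6, and C6 bears a methyl group and an amino group of its own. Now the product, `[H]/N=[CH:8]\[C:6](C)(N)/[C:5](N)=[N:4]/[H]`. What has moved? The carbon C8, with its imine nitrogen still attached. The bond C6-C8 forms and the bond N4-C8 breaks. The bond N4-C5 rises to a double bond, and C5-C6 drops to a single bond. C6 ends up with four single bonds. The reacting atoms N4, C5, C6 and C8 form a ring of four atoms at the transition state.

What would you expect from the drawing alone? A forecaster who saw only the structures reasoned that the four-membered array would force C8 to leave N4 substantially before it could reach C6. It therefore expected the cleavage at N4 to run in front of the new bond at C6. The forecaster pictured a path in two stages through one saddle point, with a dissociative opening that should look like an ion pair and a collapse onto C6 that should come behind it. The forecaster argued that the product would give up the extended conjugation of the reactant and pay for a quaternary carbon, so the step should be uphill and the transition state should sit late. The forecaster thought that the amino groups and the imine on C8 would ease the charge separation, but it reasoned that such a shift across four centres should remain expensive.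

Now follow the path itself. Two conventions are needed: bond orders are Wiberg bond orders in the IAO basis, and the level is B3LYP-D3(BJ)/def2-SVP in the gas phase and the energies are given in electronic energy, unless something else is named; a barrier is counted from the minimum at the reactant end of the path.

Where does the top of the path lie? The transition state lies at 49% of the stretch of the path in which the bonds change. Keep your eye on the two bonds to C8 close to that place: at 50% of the stretch of the path in which the bonds change the electronic energy at B3LYP-D3(BJ)/def2-SVP in the gas phase is 55.5 kcal/mol above the minimum at the reactant end of the path, with C6-C8 at 1.96 Å (bond order 0.48), N4-C8 at 1.54 Å (0.82). Which of the two has come further there? C6-C8 is further along than N4-C8 at the transition state. On the position of the saddle point, the blind forecast that the transition state would be late does not hold: judged by how far the bond changes have come, the transition state is early. The sequence can be read from the midpoints of the two changes: C6-C8 is half changed at 50% of the stretch of the path in which the bonds change, and N4-C8 is half changed at 65% of that stretch. The blind forecast that N4-C8 would change before C6-C8 along the path does not hold: along the path N4-C8 lags behind C6-C8. As for the number of stages, the forecast that the path would run in two stages does not hold: the path has a single stage.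

Next, go to the product end and look at the same two distances again: at 99% of the stretch of the path in which the bonds change the electronic energy at B3LYP-D3(BJ)/def2-SVP in the gas phase is 16.2 kcal/mol above the minimum at the reactant end of the path, with C6-C8 at 1.58 Å (bond order 0.91), N4-C8 at 2.23 Å (0.08).

How high is the climb? The path has a barrier of 55.6 kcal/mol in electronic energy above the minimum at the reactant end of the path at B3LYP-D3(BJ)/def2-SVP in the gas phase. A single-point energy on the same geometries yields a barrier of 56.0 kcal/mol in electronic energy above the minimum at the reactant end of the path at ωB97M-V/def2-TZVP//B3LYP-D3(BJ)/def2-SVP in the gas phase. For the height, then: the blind forecast of 40.0 kcal/mol for the barrier in electronic energy above the minimum at the reactant end of the path at B3LYP-D3(BJ)/def2-SVP in the gas phase was 15.6 kcal/mol too low.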